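How does `C[C:6]1=[CH:2][C@H:5]2[C:8](=O)[O:9][C@@H:11]1[CH:4]=[C:1]2C(F)(F)F>>C[c:6]1[cH:2][cH:5][c:1](C(F)(F)F)[cH:4][cH:11]1.O=[C:8]=[O:9]` come apart, how high is its barrier, and what does its transition state look like?

The forecaster reasoned that this bicyclic compound would lose its bridging carboxyl unit as carbon dioxide while the remaining six carbons would become a benzene ring. Let us read the drawing alongside that thought, patiently. The carbons C1, C2, C4, C5, C6 and C11 make up a six-membered ring, with a methyl group on C6 and a trifluoromethyl group on C1. A bridge of C8 and O9 spans C5 and C11, and C8 also carries a carbonyl oxygen. Two bonds break, C5-C8 and C11-O9, and no new bond forms as drawn. What stays behind is `Cc1ccc(C(F)(F)F)cc1`, and `O=C=O` leaves.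

As drawn, from left to right, this step is a retro-Diels-Alder loss of carbon dioxide from the bicyclic adduct of a 2-pyrone and an alkyne.

The forecaster argued that the new ring and the linear carbon dioxide would supply a strong driving force. The forecaster concluded that the transition state should be early. Both breaking bonds should be stretched only moderately at that point, and neither should be nearly severed. The forecaster assumed that C11-O9 was the weaker of the two bonds. It expected C11-O9 to be the longer of the pair at the transition state. The forecaster thought the trifluoromethyl group on C1 would slightly disfavor cleavage of C5-C8. For the barrier, the forecaster argued that heating would be needed and that the loss of carbon dioxide should then go readily.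

Now we can turn to the calculation and take one item at a time. Begin with the carbon-carbon bond: the path opens with a C5-C8 distance of 1.55 Å at the reactant end of the path and reaches a C5-C8 distance of 1.76 Å at the transition state. The forecast of 2.00 Å for C5-C8 is 0.24 Å longer than the calculated value. The carbon-oxygen bond goes from a C11-O9 distance of 1.46 Å at the reactant end of the path to a C11-O9 distance of 1.93 Å at the transition state. The forecast of 2.10 Å for C11-O9 is 0.17 Å longer than the calculated value.

Look next at the saddle point itself. This structure has a single imaginary frequency of 597i cm-1. Of the stretching of the two breaking bonds in the imaginary mode, C11-O9 makes up 51%. Along the path the bonds change in one stage.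

Now the bonds themselves, counted by their electrons. By bond order is meant the Wiberg bond order in the IAO basis, by charge the IAO charge, at B3LYP-D3(BJ)/def2-SVP. The bond order of C5-C8 at the transition state, 0.63, is larger than that of C11-O9, 0.45. C5-C8 has covered 30% of the way to its product bond order at the transition state, and C11-O9 has covered 50% of the way to its product bond order. At the transition state, C5-C8 is less advanced than C11-O9. On average the two breaking bonds stand at 40% of their change in bond order at the transition state. The blind forecast that the transition state would be early holds: this is an early transition state.

The ring and the departing unit take part as well. Inside the ring, the saddle point has a bond order of 1.67 for C2-C6 at the transition state and a bond order of 1.67 for C1-C4. Beside these stand a bond order of 1.10 for C5-C2 and a bond order of 1.09 for C5-C1. The departing unit shows a bond order of 1.40 for O9-C8.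

That leaves the energies, which answer the last part of your question. The level is ωB97X-D/def2-TZVP//B3LYP-D3(BJ)/def2-SVP in the gas phase and the energies are given in electronic energy, unless something else is named; a barrier is counted from the minimum at the reactant end of the path. The step as a whole has a reaction energy in electronic energy between the minima at the two ends of the path at ωB97X-D/def2-TZVP//B3LYP-D3(BJ)/def2-SVP in the gas phase that comes to -50.7 kcal/mol. The climb comes out as a 20.1 kcal/mol barrier in electronic energy above the minimum at the reactant end of the path at ωB97X-D/def2-TZVP//B3LYP-D3(BJ)/def2-SVP in the gas phase. The blind forecast of 26.0 kcal/mol for the barrier in electronic energy above the minimum at the reactant end of the path at ωB97X-D/def2-TZVP//B3LYP-D3(BJ)/def2-SVP in the gas phase lies 5.9 kcal/mol over the calculated value.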